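`C=C/[CH:4]=[N+:2](/C)[CH2-:3].CO[CH:6]=[CH2:5]`

You are looking for two bonds to be made, C4-C5 and C3-C6, in this reaction: `C=C/[CH:4]=[N+:2](/C)[CH2-:3].CO[CH:6]=[CH2:5]>>C=C[C@@H:4]1[N:2](C)[CH2:3][C@@H:6](OC)[CH2:5]1`. As drawn, from left to right, this step is a 1,3-dipolar cycloaddition of an azomethine ylide to an alkene. And what has to be broken? As drawn, no pair of atoms comes fully apart: C4-N2 drops to a single bond, and C5-C6 drops to a single bond. Who are the two molecules? The ylide, `C=C/[CH:4]=[N+:2](\[CH2-:3])C`, has a positive charge on N2, which carries a methyl group. C3 is its methylene end, with the negative charge. C4 carries a hydrogen and an ethenyl group. The alkene, `[CH2:5]=[CH:6]OC`, is methyl vinyl ether: C6 carries a hydrogen and the methoxy group, and C5 is a methylene end. What does the saddle point look like? Its five reacting atoms form a ring, and its shape is endo, with methoxy as the reference group. What is new in the product, `C=C[C@H:4]1[CH2:5][C@H:6](OC)[CH2:3][N:2]1C`? It is a neutral pyrrolidine, with a new ring of five atoms. C3 and C5 are now ring methylene carbons, N2 is a neutral amine nitrogen, C4 bears the ethenyl group, and C6 bears the methoxy group. Both barriers count from the separated molecules, at B3LYP-D3(BJ)/def2-SVP in the gas phase, with geometries and harmonic frequencies of that level; in this class two molecules meet at the saddle point. The energy that vibrations keep at absolute zero, the zero-point energy, differs between starting point and saddle point: that difference is added to the electronic barrier. This step has an electronic barrier of 3.0 kcal/mol; with zero-point energy it stands at 4.2 kcal/mol: a correction of +1.2 kcal/mol. Among 170 steps of this class the correction runs from +1.1 kcal/mol to +1.9 kcal/mol in four cases of five, with +1.5 kcal/mol as its median; the step told here lies inside that range. For a further step of the class: its electronic barrier plus 1.5 kcal/mol, margin 0.4 kcal/mol: enough in at least four of five counted steps. This step's own sum, 4.5 kcal/mol, misses the computed 4.2 kcal/mol by 0.3 kcal/mol: inside the margin.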